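`FC(F)[C:1]#[N+:4][S-:8].C/[CH:5]=[N:7]/c1ccc(Cl)cc1`

C1-C5 and S8-N7 are the two bonds I have to make in `FC(F)[C:1]#[N+:4][S-:8].C/[CH:5]=[N:7]/c1ccc(Cl)cc1>>C[C@H:5]1[C:1](C(F)F)=[N:4][S:8][N:7]1c1ccc(Cl)cc1`. No bond breaks. C5-N7 drops to a single bond. C1-N4 is drawn triple on the left and double on the right. I check the substituents next. C1 carries the difluoromethyl group, C5 the methyl group, and N7 the chlorophenyl ring. On the left, N4 has a formal plus charge and S8 a formal minus charge. On the right, both formal charges are gone. Now I count the ring in the product: C1, N4, S8, N7, C5. Five atoms, so a five-membered ring closes.

I name the step now. The step drawn here, read from left to right, is a 1,3-dipolar cycloaddition of a nitrile sulfide to an imine. This way round is computed here as a rival to the other one; whether partners of these two kinds take it in an experiment is not said here.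

Three questions are open. How high is the saddle point on the way to that ring? What is the energy of the whole step? How far does each number differ from level to level? I fix the ground first. The saddle point and the minima on both sides were optimised at B3LYP-D3(BJ)/def2-SVP, and I keep those structures throughout. Every other level is a single point on them. What follows is electronic energy at B3LYP-D3(BJ)/def2-SVP in the gas phase wherever nothing else is named, with each barrier counted from the separated molecules.

I begin at the geometry's own level. The calculation finds a 3.1 kcal/mol barrier in electronic energy above the separated molecules at B3LYP-D3(BJ)/def2-SVP in the gas phase. The whole step comes with a reaction energy in electronic energy between the separate, relaxed molecules of the two sides at B3LYP-D3(BJ)/def2-SVP in the gas phase that comes to -35.1 kcal/mol.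

I turn to the next level. What is the barrier here? On those geometries I get a 13.5 kcal/mol barrier in electronic energy above the separated molecules at B3LYP/6-31G(d)//B3LYP-D3(BJ)/def2-SVP in the gas phase. For the whole step I have a reaction energy in electronic energy between the separate, relaxed molecules of the two sides at B3LYP/6-31G(d)//B3LYP-D3(BJ)/def2-SVP in the gas phase that comes to -24.1 kcal/mol. I note the shift. In electronic energy in the gas phase, the change from B3LYP-D3(BJ)/def2-SVP to B3LYP/6-31G(d)//B3LYP-D3(BJ)/def2-SVP raises the barrier, counted from the separated molecules, by 10.4 kcal/mol.

Now I change functional and hold the basis set of the geometry. The saddle point comes out with a 3.1 kcal/mol barrier in electronic energy above the separated molecules at PBE0-D3(BJ)/def2-SVP//B3LYP-D3(BJ)/def2-SVP in the gas phase. The step as a whole has a reaction energy in electronic energy between the separate, relaxed molecules of the two sides at PBE0-D3(BJ)/def2-SVP//B3LYP-D3(BJ)/def2-SVP in the gas phase that comes to -43.0 kcal/mol. Then the shift. In electronic energy in the gas phase, the change from B3LYP-D3(BJ)/def2-SVP to PBE0-D3(BJ)/def2-SVP//B3LYP-D3(BJ)/def2-SVP moves the barrier, counted from the separated molecules, by 0.0 kcal/mol, which counts as about the same.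

I keep that functional and change the basis set. On the same geometries I find a 7.3 kcal/mol barrier in electronic energy above the separated molecules at PBE0-D3(BJ)/def2-TZVP//B3LYP-D3(BJ)/def2-SVP in the gas phase. Across the step there is a reaction energy in electronic energy between the separate, relaxed molecules of the two sides at PBE0-D3(BJ)/def2-TZVP//B3LYP-D3(BJ)/def2-SVP in the gas phase that comes to -41.1 kcal/mol. Again the shift. In electronic energy in the gas phase, the change from B3LYP-D3(BJ)/def2-SVP to PBE0-D3(BJ)/def2-TZVP//B3LYP-D3(BJ)/def2-SVP raises the barrier, counted from the separated molecules, by 4.2 kcal/mol.

One level remains. Here I read an 8.7 kcal/mol barrier in electronic energy above the separated molecules at ωB97X-D/def2-SVP//B3LYP-D3(BJ)/def2-SVP in the gas phase. The step ends with a reaction energy in electronic energy between the separate, relaxed molecules of the two sides at ωB97X-D/def2-SVP//B3LYP-D3(BJ)/def2-SVP in the gas phase that comes to -41.3 kcal/mol. I close with its shift. In electronic energy in the gas phase, the change from B3LYP-D3(BJ)/def2-SVP to ωB97X-D/def2-SVP//B3LYP-D3(BJ)/def2-SVP raises the barrier, counted from the separated molecules, by 5.6 kcal/mol.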